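Three bonds are at stake in `N#C[C:5]1([N+:1](=[O:2])[O-:4])CC[CH2:7]1>>N#C[C:5]1=[CH:7]CC1.[N:1](=[O:2])[OH:4]`: H7-O4 has to form, while H7-C7 and C5-N1 have to break. As drawn, from left to right, this step is a five-centre loss of nitrous acid from a nitroalkane. The ring of the reactant has four carbon atoms. C5 bears the cyano group and the nitro group, whose nitrogen N1 carries a formal positive charge and whose oxygen O4 carries a formal negative charge; the other oxygen of the group is O2. C7, the ring neighbour of C5, carries H7. H7 therefore has to pass from C7 to O4, and N1 has to part from C5. In the drawn product, C7-C5 rises to a double bond.

Does one transition state cover all of these changes, or does an intermediate lie between them? How far has each bond moved at the saddle point? At the start of the path, the calculation has an H7-C7 distance of 1.10 Å at the reactant end of the path and a C5-N1 distance of 1.53 Å. The saddle point shows lengths of 1.26 Å for H7-O4 and 1.36 Å for H7-C7 and 2.27 Å for C5-N1 at the transition state. The new bond ends with an H7-O4 distance of 0.98 Å at the product end of the path. What torsion about C7-C5 does H7 take up relative to N1? The optimised structure has an angle H7-C7-C5-N1 of 1° at the transition state.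

For the question of how far each bond has come, the bond orders are of Wiberg's kind, in the IAO basis and the charges are IAO charges, at B3LYP-D3(BJ)/def2-SVP. The migrating hydrogen is held by two partners at the saddle point, with H7-C7 with a bond order of 0.41 at the transition state and H7-O4 with a bond order of 0.43. And the bond to nitrogen? The bond order of C5-N1 at the transition state, 0.20, is smaller than that of H7-C7, 0.41. Against the whole path, H7-O4 has made 52% of its change in bond order at the transition state, H7-C7 has made 58% of its change in bond order, and C5-N1 has made 76% of its change in bond order. On average the three forming and breaking bonds stand at 62% of their change in bond order, and the saddle point is late. The path runs in one stage. The neighbouring bonds appear in the same structure, with C7-C5 with a bond order of 1.35 at the transition state, N1-O4 with a bond order of 1.32 and N1-O2 with a bond order of 1.71.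

Which atoms change their charge as the group leaves the ring? N1 starts with a charge of 0.56 e on N1 at the reactant end of the path and arrives at a charge of 0.30 e on N1 at the transition state. H7 starts with a charge of 0.15 e on H7 at the reactant end of the path and arrives at a charge of 0.28 e on H7 at the transition state.

The energy of the step remains open. In what follows, energies are given in electronic energy at B3LYP-D3(BJ)/def2-TZVP//B3LYP-D3(BJ)/def2-SVP in the gas phase and a barrier is counted from the reactant at its lowest located minimum, unless something else is named. How high is the climb? The calculation finds a barrier that comes to 42.8 kcal/mol in electronic energy above the reactant at its lowest located minimum at B3LYP-D3(BJ)/def2-TZVP//B3LYP-D3(BJ)/def2-SVP in the gas phase. Where does the step end? The two separated products stand at a 15.5 kcal/mol reaction energy in electronic energy between the separate, relaxed molecules of the two sides at B3LYP-D3(BJ)/def2-TZVP//B3LYP-D3(BJ)/def2-SVP in the gas phase.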